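`C/[N+:2]([CH2-:9])=[CH:7]/C#N.C[CH:3]=[CH2:6]>>C[N:2]1[CH2:9][C@H:3](C)[CH2:6][C@@H:7]1C#N`

`C/[N+:2]([CH2-:9])=[CH:7]/C#N.CC(C)(C)[CH:3]=[CH2:6]>>CC(C)(C)[C@H:3]1[CH2:9][N:2](C)[C@@H:7](C#N)[CH2:6]1`

The two reactions shown share their class: either one, taken from left to right as drawn, is a 1,3-dipolar cycloaddition of an azomethine ylide to an alkene.

One group differs between the two: C3 carries a methyl group in the methyl member and a tert-butyl group in the tert-butyl member. Left-hand side, both members: two separate molecules. One is the same azomethine ylide in each, with a formal plus on N2, which also has a methyl group, and a formal minus on the methylene end C9. N2 is double-bonded to C7, and C7 has the cyano group. The other is the alkene, C3 double-bonded to the terminal methylene C6. Right-hand side, both members: one neutral molecule, a five-membered ring. Going round it: N2, C9, C3, C6, C7. New on this side are two bonds, C7-C6 and C9-C3. C6-C3 drops to a single bond, the ylide's carbon-nitrogen double bond becomes single as well, and the two formal charges are gone. The changed group sits directly on an atom whose bonds change. On the left, C3 is an alkene carbon holding the group. On the right, C3 is a ring carbon holding the same group, bonded to C9 and C6.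

The four numbers rest on the structures optimised at B3LYP-D3(BJ)/def2-SVP; what is compared throughout is the electronic reaction energy in the gas phase; which member has the lower, that is the more negative, reaction energy is said only for differences above 1.0 kcal/mol; for both members the reaction energy is taken between the separate, relaxed molecules of the two sides, right-hand side less left-hand side.

At B3LYP-D3(BJ)/def2-SVP the reaction energy of the methyl member is -56.5 kcal/mol and that of the tert-butyl member -57.7 kcal/mol: the tert-butyl member is lower in reaction energy by 1.2 kcal/mol.

For the reaction energy at B3LYP-D3(BJ)/def2-TZVP the calculation returns -50.2 kcal/mol for the methyl member and -50.9 kcal/mol for the tert-butyl member: a difference of 0.7 kcal/mol, too close to call.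

The difference, the tert-butyl member's reaction energy less the methyl member's, is itself a reaction energy: that of a formal exchange, the tert-butyl member's reaction run forwards and the methyl member's run backwards.

The shifts from B3LYP-D3(BJ)/def2-SVP to B3LYP-D3(BJ)/def2-TZVP are +6.3 kcal/mol (the methyl member) and +6.8 kcal/mol (the tert-butyl member); with its sign, the difference is -1.2 kcal/mol before and -0.7 kcal/mol after the change, 0.5 kcal/mol apart.

For this class the count runs over 381 pairs, which draw on 354 reactions: the median sizes are 6.7 kcal/mol for the shift of a reaction energy and 0.5 kcal/mol for the change of a difference; in eight pairs out of ten the change stays at 1.1 kcal/mol or less; of 298 pairs with a lower member at B3LYP-D3(BJ)/def2-SVP, that member is still the lower at B3LYP-D3(BJ)/def2-TZVP in 260, the other one in none, and the call is too close in 38; this pair was itself counted.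

If a further pair from the class is to be judged, no correction is applied: the difference at B3LYP-D3(BJ)/def2-SVP is taken over at B3LYP-D3(BJ)/def2-TZVP, and eight times out of ten that misses by 1.1 kcal/mol or less; the lower member stays the lower in 260 of 298 pairs that can be ranked; single reaction energies are shifted at least twice as much, 6.7 kcal/mol against 0.5 kcal/mol in the median; the 1.1 kcal/mol reflects how the differences scatter, not how accurate either level is.

In this pair the difference changes by 0.5 kcal/mol, within the rule's 1.1 kcal/mol; the tert-butyl member lies lower at B3LYP-D3(BJ)/def2-SVP, while at B3LYP-D3(BJ)/def2-TZVP no lower member can be named.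

How often such an estimate holds was counted on some computed cases of the class; for further cases it may hold less often.

On the same geometries the more reliable ωB97M-V/def2-TZVP gives reaction energies of -63.2 kcal/mol for the methyl member and -64.5 kcal/mol for the tert-butyl member.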